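How close can a forecast made from the structures alone come to the calculated barrier and transition state of this reaction?

Let us begin with what the forecaster could see. It saw the structures, the bonds that change and what was asked, and it saw no number of the calculation. The reaction in front of it was `F/[CH:5]=[CH:1]/[CH:8]=[CH2:6].C1CC([CH:4]=[O:3])C1>>F[C@@H:5]1[CH:1]=[CH:8][CH2:6][O:3][C@H:4]1C1CCC1`. The step drawn here, read from left to right, is a hetero-Diels-Alder reaction of a diene with a heterodienophile. Partner A is `[CH2:6]=[CH:8]/[CH:1]=[CH:5]/F`, which bears C1, C5, C6 and C8, and partner B is `[O:3]=[CH:4]C1CCC1`, which bears O3 and C4.

Now read the drawing atom by atom. C5 carries the fluorine, and C6 is the methylene end of the chain. C4 is the carbonyl carbon, which carries the cyclobutyl ring, and O3 is its oxygen. Two bonds form, C5-C4 and C6-O3, and a six-membered ring closes. In the product C1-C8 rises to a double bond. C5-C1, C8-C6 and C4-O3 each drops to a single bond.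

From there the forecaster started on the energy. The forecaster judged that neither partner was strongly activated. It reasoned that the cyclobutyl ring would leave the carbonyl a weak electrophile. It also reasoned that the lone fluorine would leave the diene close to a plain butadiene, since its inductive pull and its lone-pair donation would roughly cancel. The forecaster inferred its figure for the barrier from these points.

The forecaster expected the two forming bonds to be unequal. It reasoned that C5-C4 would be the longer contact, because it joined two substituted carbons and carbon-carbon bonds were long by nature. It thought that C6-O3 should be the tighter contact, since it joined an unsubstituted end to a small oxygen. The forecaster pictured a typical pericyclic step with both bonds clearly engaged. It concluded that the transition state would be central.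

Let us take the calculation item by item: the energies, then the two lengths, then the look of the saddle point. The path runs in one stage, and the saddle point on it has a single imaginary frequency of 557i cm-1. For the energies, the setting, unless another is named: enthalpy, ωB97M-V/def2-TZVP//B3LYP-D3(BJ)/def2-SVP, the gas phase, with a barrier measured from the separated molecules. Between the two ends of the path the calculation has a reaction energy of -24.8 kcal/mol at ωB97M-V/def2-TZVP//B3LYP-D3(BJ)/def2-SVP in the gas phase, in enthalpy, between the separate, relaxed molecules of the two sides. Take the electronic barrier apart next: the 27.1 kcal/mol of electronic energy to distort partner A, the 12.6 kcal/mol of electronic energy to distort partner B and the electronic interaction energy of -18.5 kcal/mol between them add up to the barrier of 21.2 kcal/mol in electronic energy above the separated molecules at B3LYP-D3(BJ)/def2-SVP in the gas phase. Turning to enthalpy, the step costs a 27.8 kcal/mol barrier at ωB97M-V/def2-TZVP//B3LYP-D3(BJ)/def2-SVP in the gas phase, in enthalpy, above the separated molecules. The blind forecast of 28.0 kcal/mol for the barrier in enthalpy above the separated molecules at ωB97M-V/def2-TZVP//B3LYP-D3(BJ)/def2-SVP in the gas phase turned out 0.2 kcal/mol too high, which counts as a hit.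

On to the geometry. The optimised structure has C5-C4 measuring 2.06 Å at the transition state. The forecast of 2.20 Å for C5-C4 turned out 0.14 Å too long, which counts as a hit. The carbon-oxygen contact shows C6-O3 measuring 2.01 Å. The forecast of 2.02 Å for C6-O3 turned out 0.01 Å too long, which counts as a hit. For scale, the path ends with C5-C4 measuring 1.53 Å at the product end of the path and C6-O3 measuring 1.41 Å.

Next come the bonds themselves, and bond orders are Wiberg bond orders in the IAO basis and charges are IAO charges, at B3LYP-D3(BJ)/def2-SVP. The two new contacts show a C5-C4 bond order of 0.44 at the transition state and a C6-O3 bond order of 0.37. Measured against the whole path, C5-C4 has made 45% of its change in bond order, and C6-O3 has made 38% of its change in bond order. The two forming bonds have made 41% of their change in bond order on average, with a synchronicity of 0.91 at the transition state. Within partner A the chain shows a C1-C8 bond order of 1.42 at the transition state, a C5-C1 bond order of 1.38 and a C8-C6 bond order of 1.46. The carbonyl of partner B has a C4-O3 bond order of 1.43. The blind forecast that the transition state would be central holds: this is a central transition state.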